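Which bonds have to be made and broken in `CC(C)C[C:1]1=[C:10](C)[CH2:7][CH:5]=[CH:9][CH2:6]1>>CC(C)C[c:1]1[c:10](C)[cH:7][cH:5][cH:9][cH:6]1.[H][H]`, and what stands on each side of the step?

As drawn, from left to right, this step is a loss of dihydrogen from a cyclohexa-1,4-diene to an arene.

H6-H7 forms, and H6-C6 and C7-H7 break. The left side is one molecule, `C[C:10]1=[C:1](CC(C)C)[CH2:6][CH:9]=[CH:5][CH2:7]1`, built on a six-membered carbon ring. Its two double bonds are drawn at C1-C10 and C5-C9. C7 and C6 are the two methylene carbons of the ring, opposite each other: C7 stands between C10 and C5, and C6 between C1 and C9. H7 is one of the two hydrogens on C7, and H6 is one of the two on C6. These two atoms start on different ring carbons, so the new bond joins two hydrogens that share no carbon as drawn. C1 carries an isobutyl group, C10 carries a methyl group, and C5 and C9 carry one hydrogen each. The right side holds two molecules. `[H][H]` is dihydrogen, made of H6 and H7. `C[c:10]1[cH:7][cH:5][cH:9][cH:6][c:1]1CC(C)C` is the arene, a benzene ring with its two alkyl groups on the neighbouring atoms C1 and C10. Its ring is drawn with all six bonds alike, so C6-C1, C6-C9, C10-C7 and C7-C5, single on the left, gain double-bond character.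

Each reaction energy is taken between the separate, relaxed molecules of the two sides; the comparison is of electronic energies in the gas phase; the geometries come from B3LYP-D3(BJ)/def2-SVP and stay the same at both levels.

At B3LYP/def2-SVP this step's reaction energy is -3.2 kcal/mol; at B3LYP-D3(BJ)/def2-SVP it is -1.8 kcal/mol, a shift of +1.4 kcal/mol.

In this class, with 117 steps counted, shifts run from +1.2 kcal/mol to +1.9 kcal/mol in eight cases of ten, with a median of +1.3 kcal/mol; this step, one of those counted, lies inside that span.

With a further step of this class in hand, the estimate of the reaction energy at B3LYP-D3(BJ)/def2-SVP is the value at B3LYP/def2-SVP plus 1.3 kcal/mol, give or take 0.6 kcal/mol (how far that span reaches from its median); what the margin covers is the shift's spread among the counted steps, not the error of either level.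

For this step the rule yields -3.2 kcal/mol plus 1.3 kcal/mol, that is -1.9 kcal/mol; at B3LYP-D3(BJ)/def2-SVP the calculation gives -1.8 kcal/mol, 0.1 kcal/mol away, inside the margin.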